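Two bonds have to be made in `[CH:4]#[N+:5][CH2-:6].CO[C:1]#[C:8]C>>CO[C:1]1=[C:8](C)[CH2:6][N:5]=[CH:4]1`: C4-C1 and C6-C8, and no bond has to be broken outright. Every atom of both partners is still there in the product, and no hydrogen changes place.

Start with the three-atom partner, `[CH:4]#[N+:5][CH2-:6]`. C4 is its end carbon, with one hydrogen and a triple bond to N5. N5 carries the formal plus charge. C6 is the other end, a methylene carbon with the formal minus charge. So this partner offers two carbon ends, C4 and C6, with a nitrogen between them.

The other partner, `C[C:8]#[C:1]OC`, is an alkyne with a different group on each end of its triple bond. C1 bears the methoxy group through oxygen, and C8 bears the methyl group.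

Now join the ends. C4 goes onto C1, the methoxy carbon, and C6 goes onto C8, the methyl carbon. That pairing is the one drawn: the product `CO[C:1]1=[C:8](C)[CH2:6][N:5]=[CH:4]1` has the methoxy carbon joined to the carbon that carries the hydrogen, and the methyl carbon joined to the methylene. Count round the product from C1: C8, C6, N5, C4 and back to C1. That is a five-membered ring, made of all three atoms of one partner and both alkyne carbons.

C1-C8 drops to a double bond and stays in the ring, still carrying the methoxy and methyl groups. N5 now has a double bond to C4, and C6 is a methylene between N5 and C8. The formal charges are gone, and the product is a neutral ring with an imine on one side and an enol ether on the other.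

No structure was relaxed in a solvent: each number there rests on single points at the gas-phase geometries and is set against the gas phase; energies are electronic, at B3LYP-D3(BJ)/def2-SVP, the barrier counted from the complex of the two partners; 0.5 kcal/mol or less counts as about the same. The calculation gives this ring closure a barrier of 14.0 kcal/mol in the gas phase. The conductor-like model raises the barrier by 0.4 kcal/mol in acetonitrile and raises it by 0.2 kcal/mol in toluene: both count as about the same as in the gas phase. SMD raises the barrier by 0.3 kcal/mol in acetonitrile and raises it by 0.1 kcal/mol in toluene: both count as about the same as in the gas phase. Which of the two continuum models is used, the conductor-like one or SMD, moves the barrier by no more than 0.5 kcal/mol for either solvent. The charges are IAO charges. The labelled atoms are C1 and C8 of the alkyne and C4, N5 and C6 of the three-atom partner; C4-C1 and C6-C8 are the new bonds, and C1-C8 drops to a double bond. At the transition state the labelled atoms bear 0.15 e less charge, signs aside, than at the reactant end of the path. Take 100 steps computed alike whose labelled atoms bear over 0.10 e less charge, signs aside, at the transition state: acetonitrile in the conductor-like model lowers the barrier in 31 of them, leaves it about the same in 37 and raises it in 32; this step is among the 37 with about the same barrier; in SMD acetonitrile leaves this step's barrier about the same.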